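In the step `C=C/[C:4](CCC)=[CH:6]\[CH:8]=[CH:2]/[CH3:5]>>C=C[C@@H:4](CCC)/[CH:6]=[CH:8]\[CH:2]=[CH2:5]`, C4 carries a vinyl group and a propyl chain, and C5 is a methyl group on C2, with H5 as one of its hydrogens. The drawn double bonds C6-C4 and C2-C8 are joined through C8-C6, so C4 and C5 stand at the two ends of one chain of carbons. H5 travels along this chain from one end to the other: H5-C4 forms and H5-C5 breaks. In the same step, C5-C2 rises to a double bond and C8-C6 rises to a double bond, while C2-C8 drops to a single bond and C6-C4 drops to a single bond. In the product, C4 bears the former H5, the vinyl group, the propyl chain and a new chain that ends in the methylene carbon C5. As drawn, from left to right, this step is a [1,5]-sigmatropic hydrogen shift.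

The saddle point and the minima on both sides were optimised at B3LYP-D3(BJ)/def2-SVP, and every other level named here is a single point on those geometries. How high is the barrier at the geometry's own level, what is the reaction energy there, and how far does each number differ from one level to the next? Unless the sentence names something else, read every energy as electronic energy at B3LYP-D3(BJ)/def2-SVP in the gas phase and every barrier as measured from the reactant at its lowest located minimum. As the reference, the calculation gives a barrier that comes to 42.3 kcal/mol above the reactant at its lowest located minimum, in electronic energy at B3LYP-D3(BJ)/def2-SVP in the gas phase. Beside it stands a 9.3 kcal/mol reaction energy between the reactant and the product, each at its lowest located minimum, in electronic energy at B3LYP-D3(BJ)/def2-SVP in the gas phase.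

The first single point takes the dispersion term away from the geometry's level. This level carries a barrier that comes to 44.5 kcal/mol above the reactant at its lowest located minimum, in electronic energy at B3LYP/def2-SVP//B3LYP-D3(BJ)/def2-SVP in the gas phase, and with it comes a 9.0 kcal/mol reaction energy between the reactant and the product, each at its lowest located minimum, in electronic energy at B3LYP/def2-SVP//B3LYP-D3(BJ)/def2-SVP in the gas phase. At B3LYP-D3(BJ)/def2-SVP, in electronic energy, the D3(BJ) dispersion term lowers the barrier, counted from the reactant at its lowest located minimum, by 2.2 kcal/mol.

Two further levels keep the basis set of the geometry and change the functional. One of them yields a barrier that comes to 40.4 kcal/mol above the reactant at its lowest located minimum, in electronic energy at PBE0-D3(BJ)/def2-SVP//B3LYP-D3(BJ)/def2-SVP in the gas phase, paired with a 9.5 kcal/mol reaction energy between the reactant and the product, each at its lowest located minimum, in electronic energy at PBE0-D3(BJ)/def2-SVP//B3LYP-D3(BJ)/def2-SVP in the gas phase. With B3LYP-D3(BJ)/def2-SVP as the reference, PBE0-D3(BJ)/def2-SVP//B3LYP-D3(BJ)/def2-SVP gives a barrier, counted from the reactant at its lowest located minimum, that is 1.9 kcal/mol lower, in electronic energy in the gas phase. The other yields a barrier that comes to 43.0 kcal/mol above the reactant at its lowest located minimum, in electronic energy at ωB97X-D/def2-SVP//B3LYP-D3(BJ)/def2-SVP in the gas phase, paired with a 7.5 kcal/mol reaction energy between the reactant and the product, each at its lowest located minimum, in electronic energy at ωB97X-D/def2-SVP//B3LYP-D3(BJ)/def2-SVP in the gas phase. With B3LYP-D3(BJ)/def2-SVP as the reference, ωB97X-D/def2-SVP//B3LYP-D3(BJ)/def2-SVP moves the barrier, counted from the reactant at its lowest located minimum, by no more than 0.7 kcal/mol, in electronic energy in the gas phase: the two values count as about the same.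

The next single point returns to the functional and dispersion term of the geometry's level and replaces the basis set. This level carries a barrier that comes to 43.8 kcal/mol above the reactant at its lowest located minimum, in electronic energy at B3LYP-D3(BJ)/6-31G(d)//B3LYP-D3(BJ)/def2-SVP in the gas phase, and with it comes a 10.0 kcal/mol reaction energy between the reactant and the product, each at its lowest located minimum, in electronic energy at B3LYP-D3(BJ)/6-31G(d)//B3LYP-D3(BJ)/def2-SVP in the gas phase. With B3LYP-D3(BJ)/def2-SVP as the reference, B3LYP-D3(BJ)/6-31G(d)//B3LYP-D3(BJ)/def2-SVP gives a barrier, counted from the reactant at its lowest located minimum, that is 1.5 kcal/mol higher, in electronic energy in the gas phase.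

The last level differs from the geometry's level in functional and basis set alike. Here the calculation yields a barrier that comes to 43.8 kcal/mol above the reactant at its lowest located minimum, in electronic energy at M06-2X/6-311+G(d,p)//B3LYP-D3(BJ)/def2-SVP in the gas phase, paired with a 6.7 kcal/mol reaction energy between the reactant and the product, each at its lowest located minimum, in electronic energy at M06-2X/6-311+G(d,p)//B3LYP-D3(BJ)/def2-SVP in the gas phase. With B3LYP-D3(BJ)/def2-SVP as the reference, M06-2X/6-311+G(d,p)//B3LYP-D3(BJ)/def2-SVP gives a barrier, counted from the reactant at its lowest located minimum, that is 1.5 kcal/mol higher, in electronic energy in the gas phase.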